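What could the forecaster see? Only the drawn structures, the list of bonds that change, and the question. It had no energy, no optimised geometry and no charge. I start from the same place.

I name the molecules before anything else: partner A is `C/[CH:9]=[C:2](/[CH3:1])N`, which bears C1, C2, H1 and C9, and partner B is `[CH2:4]=[N:3]N`, which bears N3 and C4. The whole step is `C/[CH:9]=[C:2](\N)[CH3:1].N[N:3]=[CH2:4]>>C[CH:9]([CH2:4][NH:3]N)[C:2](N)=[CH2:1]`. I read it off as drawn. C9-C4 forms. H1-N3 forms. C1-H1 breaks. C2-C9 drops to a single bond. C1-C2 rises to a double bond. C4-N3 drops to a single bond. The reacting atoms close a ring of six atoms at the transition state. An amino group stands on C2, and another amino group stands on N3.

Now the forecast. The forecaster pictured a cyclic hydrogen shift through one saddle point. It reasoned that the amino group on C2 should make C9 nucleophilic. The forecaster thought the attack of C9 on C4 would run in front of the hydrogen transfer. It expected the new carbon-carbon contact to be drawn in already at the saddle point. It expected the bond from C1 to H1 to be stretched, with the greater part of its breaking still to come. The forecaster argued that the electron push should ease the climb, but that the cost of breaking the bond to hydrogen would keep it up. The forecaster concluded that the saddle point should sit midway between the two ends, since it thought one bond would be in front and the other at the back.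

I go to the optimised saddle point, geometry first. I take the carbon-carbon contact. The optimised structure has a C9-C4 distance of 1.79 Å at the transition state, against a C9-C4 distance of 1.55 Å at the product end of the path. The blind forecast of 2.10 Å for C9-C4 at the transition state is 0.31 Å longer than the calculated value.

Next I look at the bond to hydrogen that has to go. It starts with a C1-H1 distance of 1.10 Å at the reactant end of the path. At the saddle point I find a C1-H1 distance of 1.23 Å at the transition state. For this length, the forecast of 1.30 Å for C1-H1 is 0.07 Å longer than the calculated value and counts as a hit.

The other side of the hydrogen is N3. There the computed geometry shows an H1-N3 distance of 1.56 Å.

How far has each bond come? I need a convention here: charges are IAO charges and bond orders are Wiberg bond orders in the IAO basis, at B3LYP-D3(BJ)/def2-SVP. With that fixed, C9-C4 has made 69% of its change in bond order at the transition state. For the hydrogen's old bond, C1-H1 has made 33% of its change in bond order. For its new one, H1-N3 has made 30% of its change in bond order. I also note that on average the three forming and breaking bonds stand at 44% of their change in bond order. On where the saddle point lies along the way, the blind forecast that the transition state would be central holds: the saddle point is central.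

Does charge move between the two molecules? In the calculation partner A has given up 0.26 e of charge at the transition state. On N3 I set a charge of -0.14 e on N3 at the reactant end of the path beside a charge of -0.34 e on N3 at the transition state.

Only the energy is left. The convention comes before any value: energies are given in electronic energy at M06-2X/def2-TZVP//B3LYP-D3(BJ)/def2-SVP in the gas phase, unless something else is named, and a barrier is counted from the complex of the two partners. I take the reaction energy, and the calculation gives a -8.9 kcal/mol reaction energy in electronic energy between the minima at the two ends of the path at M06-2X/def2-TZVP//B3LYP-D3(BJ)/def2-SVP in the gas phase. Then the climb, which is what I came for. The saddle point stands on a barrier in electronic energy above the complex of the two partners at M06-2X/def2-TZVP//B3LYP-D3(BJ)/def2-SVP in the gas phase that comes to 35.1 kcal/mol. The blind forecast of 27.0 kcal/mol for the barrier in electronic energy above the complex of the two partners at M06-2X/def2-TZVP//B3LYP-D3(BJ)/def2-SVP in the gas phase lies 8.1 kcal/mol under the calculated value.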